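The reaction as drawn, `C[SiH:4](C)[CH2:6][C:8](c1ccc(OC(F)(F)F)cc1)=[O:3]>>C[SiH:4](C)[O:3][C:8](c1ccc(OC(F)(F)F)cc1)=[CH2:6]`, starts from a ketone whose carbonyl carbon C8 carries an aryl group on one side and the methylene carbon C6 on the other, and C6 in turn carries a dimethylsilyl group through Si4. The step drawn here, read from left to right, is a 1,3-shift of a silyl group from carbon to oxygen. In the reactant, Si4 has four neighbours: two methyl groups, one hydrogen and C6. C6 bears two hydrogens, and its other two bonds go to Si4 and C8. C8 has three neighbours: C6, the carbonyl oxygen O3, joined to it by a double bond, and a carbon of the benzene ring. O3 has C8 as its one neighbour, and Si4 and O3 are not bonded in the reactant. The benzene ring carries a trifluoromethoxy group para to C8. That group stands apart from the reacting atoms and is drawn unchanged on both sides, as are the two methyl groups and the hydrogen on Si4. Four bonds among the atoms Si4, C6, C8 and O3 change between the two structures. The Si4-C6 bond breaks. The Si4-O3 bond forms, a new link between silicon and oxygen. C8-O3 drops to a single bond, and C6-C8 rises to a double bond. The product is a silyl enol ether: O3 now bears Si4 and C8, C8 keeps the aryl group, and C6 is a terminal methylene end with its two hydrogens. On geometries from B3LYP-D3(BJ)/def2-SVP throughout: electronic energies in the gas phase, with barriers from the reactant at its lowest located minimum. This step's barrier reads 29.9 kcal/mol at M06-2X/def2-TZVP and 29.2 kcal/mol at ωB97M-V/def2-TZVP, a move by -0.7 kcal/mol. The 83 steps of its class computed alike show -0.6 kcal/mol in the median for that change, eight of ten between -0.9 kcal/mol and -0.4 kcal/mol: this step lies inside that span. The barrier at M06-2X/def2-TZVP with the class's median added came within 0.3 kcal/mol of the barrier at ωB97M-V/def2-TZVP in eight of ten or more of these steps: allow for as much on a next step of the class. This step's own sum, 29.3 kcal/mol, misses its barrier at ωB97M-V/def2-TZVP by 0.1 kcal/mol: within the allowance; with nothing added the two barriers lie 0.7 kcal/mol apart; this step is itself among the 83 steps counted.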